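`O=[C:5]=[CH:6]Cl.CC[CH:1]=[O:4]`

The forecaster thought first of the central carbon of the cumulated unit, C5, as the place where things would start. The two molecules are `O=[C:5]=[CH:6]Cl` and `CC[CH:1]=[O:4]`, and the product `CC[C@@H:1]1[O:4][C:5](=O)[C@@H:6]1Cl` is a four-membered ring. As drawn, C5-O4 forms and C6-C1 forms, while C6-C5 drops to a single bond and C1-O4 drops to a single bond.

The forecaster reasoned that C5 would be strongly electrophilic and that a lone pair on O4 would attack it. It reasoned that C6-C1 would close only once charge had built up on both fragments. From this the forecaster expected a short C5-O4 contact at the saddle point and a C6-C1 contact that would still be long.

On the energy, the forecaster argued that the chlorine on C6 would steady negative charge there and would make C5 a stronger electrophile. The forecaster thought that the ethyl group on C1 would help carry positive charge at that carbon. It reasoned that the aldehyde would be a weak nucleophile, so the climb was expected to stay appreciable with nothing present to activate either molecule. One forming contact was pictured as developed and the other as undeveloped, so the forecaster judged that the transition state would be central.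

Now to the computed result, beginning with names: partner A is `O=[C:5]=[CH:6]Cl`, which bears C5 and C6, and partner B is `CC[CH:1]=[O:4]`, which bears C1 and O4. The geometry comes before any energy. The optimised saddle point, which has a single imaginary frequency of 415i cm-1, shows C6-C1 at 2.34 Å at the transition state. The forecast of 2.30 Å for C6-C1 is 0.04 Å shorter than the calculated value and counts as a hit. The other new contact in that same structure is C5-O4 at 1.79 Å. For this carbon-oxygen distance, the forecast of 1.75 Å for C5-O4 is 0.04 Å shorter than the calculated value and counts as a hit. For scale, the finished ring has C6-C1 at 1.55 Å at the product end of the path and C5-O4 at 1.36 Å.

The motion along the imaginary mode can be split between the two contacts: C5-O4 makes up 75% of the stretching of the two forming bonds in the imaginary mode, and C6-C1 makes up 25% of the stretching of the two forming bonds in the imaginary mode.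

Next comes the question of how high the climb is. A convention is needed here: unless something else is named, an energy here is an electronic energy at ωB97M-V/def2-TZVP on geometries from B3LYP-D3(BJ)/def2-SVP in the gas phase, and a barrier is counted from the separated molecules. A look at the cost of bending each molecule into shape helps a bench chemist see where the energy goes: the 18.3 kcal/mol of electronic energy to distort partner A, the 7.0 kcal/mol of electronic energy to distort partner B and the electronic interaction energy of -11.6 kcal/mol between them add up to the barrier of 13.7 kcal/mol in electronic energy above the separated molecules at B3LYP-D3(BJ)/def2-SVP in the gas phase. At the better energy treatment the calculation gives a barrier in electronic energy above the separated molecules at ωB97M-V/def2-TZVP//B3LYP-D3(BJ)/def2-SVP in the gas phase that comes to 17.7 kcal/mol. The blind forecast of 25.0 kcal/mol for the barrier in electronic energy above the separated molecules at ωB97M-V/def2-TZVP//B3LYP-D3(BJ)/def2-SVP in the gas phase lies 7.3 kcal/mol over the calculated value. The ring formation as a whole has a -37.6 kcal/mol reaction energy in electronic energy between the separate, relaxed molecules of the two sides at ωB97M-V/def2-TZVP//B3LYP-D3(BJ)/def2-SVP in the gas phase.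

What remains is how far the bonding has come at the top of the climb. One definition beforehand: by bond order is meant the Wiberg bond order in the IAO basis, at B3LYP-D3(BJ)/def2-SVP. In these terms, C5-O4 has covered 39% of the way to its product bond order at the transition state, and C6-C1 has covered 26% of the way to its product bond order. The two bonds that give up order stand at C6-C5 with a bond order of 1.37 and C1-O4 with a bond order of 1.44. On average the two forming bonds stand at 33% of their change in bond order. As to the place of the saddle point on the path, the blind forecast that the transition state would be central does not hold: this is an early transition state.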